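Notes to self: bonds to make and bonds to change, named by atom label, in `Br[C:6]#[N+:9][O-:5].C/[N:2]=[CH:4]/CC(F)(F)F>>C[N:2]1[C:6](Br)=[N:9][O:5][C@@H:4]1CC(F)(F)F`. As drawn, from left to right, this step is a 1,3-dipolar cycloaddition of a nitrile oxide to an imine. The two new bonds are C6-N2 and O5-C4, and neither has any counterpart in the reactants. The nitrile oxide `[O-:5][N+:9]#[C:6]Br` is a chain of three heavy atoms, C6, N9 and O5, with bromine as the one substituent on C6, a formal plus charge on N9 and a formal minus charge on O5. C6-N9 is drawn triple here and double in the product. The imine `C/[N:2]=[CH:4]/CC(F)(F)F` has its double bond between N2 and C4. N2 carries a methyl group. C4 carries one hydrogen and a methylene group, and that methylene bears the trifluoromethyl group. C6 of the nitrile oxide bonds to the imine nitrogen N2, and O5 bonds to the imine carbon C4. N2-C4 drops to a single bond. The product `C[N:2]1[C:6](Br)=[N:9][O:5][C@@H:4]1CC(F)(F)F` is drawn with no formal charges, and its ring has five atoms, in the order N2, C6, N9, O5, C4. C4 is drawn there as a stereocentre. Barriers are heights above the separated molecules; the barriers told here are electronic energies, all at B3LYP-D3(BJ)/def2-SVP; the geometries are those optimised in the gas phase, and a solvent model enters by single-point energies on them. From the gas phase to a conductor-like polarizable continuum model of acetonitrile this step's barrier goes from 4.6 kcal/mol to 6.5 kcal/mol: the change of medium shifts the barrier by +1.9 kcal/mol. Looking at all 73 counted steps of this class, a median shift of +2.2 kcal/mol is found, and a span of +0.6 kcal/mol to +3.2 kcal/mol for eight of ten; this step belongs to those counted and lies within that span. As for a further step of this class, the barrier in the conductor-like model of acetonitrile is estimated as the one in the gas phase plus 2.2 kcal/mol; the margin on that is 1.6 kcal/mol, the span's greatest distance from the median; such a margin leaves the continuum model's own error aside; more than half of the median shift is margin here (1.6 kcal/mol of 2.2 kcal/mol): the direction carries to a further step, the size much less so. Taking this step as the case, 4.6 kcal/mol plus 2.2 kcal/mol is 6.8 kcal/mol; computed in the conductor-like model of acetonitrile, the barrier is 6.5 kcal/mol; the two lie 0.3 kcal/mol apart, inside the margin; the barrier in the gas phase, left as it is, lies 1.9 kcal/mol from the value computed in the conductor-like model of acetonitrile.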